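The ring of atoms in which the bonds change comes from this reaction, `[CH:3]#[N+:8][NH-:1].CC[C:9](C1CC1)=[O:6]>>CC[C@:9]1(C2CC2)[NH:1][N:8]=[CH:3][O:6]1`, and at the saddle point it has five members: C3, N8, N1, C9 and O6.

As drawn, from left to right, this step is a 1,3-dipolar cycloaddition of a nitrile imine to a carbonyl group.

One molecule, `[CH:3]#[N+:8][NH-:1]`, is an open chain of three heavy atoms. Its terminal carbon, C3, carries one hydrogen and is triple-bonded to N8. N8 bears the formal positive charge and is joined by a single bond to N1, which carries one hydrogen and the formal negative charge. The partner, `CC[C:9](C1CC1)=[O:6]`, is a ketone. Its carbonyl carbon, C9, is double-bonded to O6 and bears an ethyl group and a cyclopropyl group, the ring of which has three carbons.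

Two bonds form, each between the two molecules. C3-O6 forms and joins the terminal carbon of the chain to the carbonyl oxygen. N1-C9 forms and joins the negatively charged nitrogen to the carbonyl carbon. C3-N8 drops to a double bond, and O6-C9 drops to a single bond. N8-N1 is drawn as a single bond on both sides of the arrow.

The product, `CC[C@:9]1(C2CC2)[NH:1][N:8]=[CH:3][O:6]1`, carries neither of the formal charges and contains a new five-membered ring, which holds one oxygen, two nitrogens and two carbons. In this ring, C3 now bears its hydrogen, O6 and the double bond to N8. N1 bears its hydrogen, N8 and C9. C9 is now a saturated carbon with four different substituents, and it is drawn with a defined configuration.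

B3LYP-D3(BJ)/def2-SVP, gas phase, for energies, geometries and harmonic frequencies alike; in this class two molecules meet at the saddle point, and both barriers count from the separated molecules.

Added here is the change in zero-point energy, the energy that a molecule's vibrations keep even at absolute zero.

9.0 kcal/mol in electronic energy, 10.3 kcal/mol with zero-point energy: a correction of +1.3 kcal/mol.

39 reactions counted for the class: a median correction of +1.4 kcal/mol, four in five between +0.8 kcal/mol and +1.9 kcal/mol.

For a further reaction of the class: its electronic barrier plus 1.4 kcal/mol, margin 0.6 kcal/mol: enough in at least four of five counted reactions.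

For this reaction the sum is 10.4 kcal/mol, the computed barrier 10.3 kcal/mol: a gap of 0.1 kcal/mol, inside the margin.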